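`C[C:3]#[N+:7][C-:8](C1OCCO1)[CH:5]=[CH2:2]`

The bonds to make and remake here are C3-C2, C3-N7, C5-C2 and C8-C5, and you read them off this reaction: `C[C:3]#[N+:7][C-:8](C1OCCO1)[CH:5]=[CH2:2]>>C[C:3]1=[N:7][C:8](C2OCCO2)=[CH:5][CH2:2]1`. The step drawn here, read from left to right, is a 1,5-electrocyclisation of a C-vinyl nitrile ylide.

So what do you have on the left? Start at the methyl group, which is attached to C3. C3 is joined by a triple bond to N7, and N7 bears a formal positive charge. N7 is joined by a single bond to C8, and C8 bears a formal negative charge. C8 has two further neighbours. One is C5, a carbon of the vinyl group: C5 carries one hydrogen and a double bond to C2, the methylene end. The other is a carbon of a dioxolane ring, the one between that ring's two oxygens. Trace the connections and you have a chain of five atoms: C3, N7, C8, C5, C2.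

Which bond forms? One: C3-C2, joining the two ends of that chain. Does any bond break outright? None does. C5-C2 drops to a single bond. C8-C5 rises to a double bond. C3-N7 is triple on the left and double on the right.

What is new in the product? A five-membered ring of C3, N7, C8, C5 and C2, with no formal charge on N7 or C8. C3 now bears the methyl group, N7 and C2. C8 bears the dioxolane ring, N7 and C5. C2 is a ring methylene between C3 and C5.

Both barriers are electronic energies in the gas phase, counted from the reactant at its lowest located minimum, on geometries from B3LYP-D3(BJ)/def2-SVP. 13.7 kcal/mol at B3LYP-D3(BJ)/def2-SVP, 12.3 kcal/mol at B3LYP-D3(BJ)/def2-TZVP: this step's barrier moves by -1.4 kcal/mol between the two. Its class, 66 steps computed alike, has a median of -0.7 kcal/mol for that change, with eight of ten from -1.2 kcal/mol to -0.5 kcal/mol: this step lies under the lower end of that span. In eight of ten or more of these steps the class's median, added to the barrier at B3LYP-D3(BJ)/def2-SVP, gave the barrier at B3LYP-D3(BJ)/def2-TZVP to within 0.5 kcal/mol: on a next step of the class computed alike allow for that much. For this step the sum is 13.0 kcal/mol and the barrier at B3LYP-D3(BJ)/def2-TZVP 12.3 kcal/mol: 0.7 kcal/mol apart, outside the allowance; without the median added the miss is 1.4 kcal/mol; this step is itself among the 66 steps counted.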